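Reading the groups off `COC(=O)[C:8]#[N+:9][S-:5].C[C:4]#[C:2]C>>COC(=O)[c:8]1[n:9][s:5][c:2](C)[c:4]1C`: the methyl ester group sits on C8 through its carbonyl carbon, and C4 and C2 each carry one methyl group. As drawn, from left to right, this step is a 1,3-dipolar cycloaddition of a nitrile sulfide to an alkyne.

The nitrile sulfide `COC(=O)[C:8]#[N+:9][S-:5]` has a chain of three reacting atoms: C8, N9, S5. C8 is triple-bonded to N9, and N9 is singly bonded to S5. N9 carries the formal positive charge and S5 the formal negative charge. None of these three atoms bears a hydrogen. The alkyne `C[C:4]#[C:2]C` is the other partner: C4 and C2 are joined by a triple bond, and each has a methyl group as its one substituent. Its two ends are identical, so swapping C4 and C2 gives the same drawn product, and only one regioisomer can be written for this pair.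

Two bonds form in this step, both between the partners. C8-C4 joins the ester-bearing end of the chain to one alkyne carbon, and S5-C2 joins the sulfur end to the other alkyne carbon. C8-N9 and C4-C2 are each drawn as triple bonds on the left and as ring bonds on the right. No atom leaves either partner.

The product `COC(=O)[c:8]1[n:9][s:5][c:2](C)[c:4]1C` holds one new five-membered ring, with the formal charges gone. In it, C8 still bears the ester group, C4 and C2 keep their methyl groups, and S5 now links N9 to C2.

Electronic energies in the gas phase, barriers from the separated molecules; both levels on geometries from B3LYP-D3(BJ)/def2-SVP. +4.0 kcal/mol: by so much this step's barrier moves from B3LYP-D3(BJ)/def2-SVP, 9.3 kcal/mol, to ωB97M-V/def2-TZVP, 13.3 kcal/mol. Among the 298 steps of its class computed alike the median move is +3.9 kcal/mol; between +3.2 kcal/mol and +5.3 kcal/mol lie eight of ten: this step lies inside that span. A next step of this class computed alike: its barrier at B3LYP-D3(BJ)/def2-SVP plus the class's median, give or take 1.4 kcal/mol, is what to expect at ωB97M-V/def2-TZVP: it held in eight of ten or more of these steps. Tried on this step: 13.2 kcal/mol expected, 13.3 kcal/mol found at ωB97M-V/def2-TZVP: off by 0.1 kcal/mol, inside the allowance.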